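`C1C[C:8](=[CH2:3])[C:6]1=[CH2:7].NC(=O)[CH:2]=[CH2:1]`

Notes to self, cycloaddition step. The ring in which the bonds change runs C1, C2, C3, C8, C6, C7: six reacting atoms closed into a ring at the saddle point, with the shape exo and the diene part s-cis. The diene is `C=C1CCC1=C`, a four-membered carbocycle with a methylene group on each of two neighbouring ring carbons. The other reactant is `C=CC(N)=O`, a vinyl group that carries a primary amide. With labels the whole step is `C1C[C:8](=[CH2:3])[C:6]1=[CH2:7].NC(=O)[CH:2]=[CH2:1]>>NC(=O)[C@H:2]1[CH2:3][C:8]2=[C:6](CC2)[CH2:7][CH2:1]1`.

Reading the bonds off the drawings. C7-C1 forms and C3-C2 forms, so a new carbocycle closes and it shares C6 and C8 with the small one. C7-C6 drops to a single bond. C8-C3 drops to a single bond. C1-C2 drops to a single bond. C6-C8 rises to a double bond. The amide stays on C2, which becomes a stereocentre in the product `NC(=O)[C@@H]1CCC2=C(CC2)C1`.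

The saddle point and the minima on both sides were optimised at B3LYP-D3(BJ)/def2-SVP. Every other level here is a single point on those geometries. Convention for everything below: the level is B3LYP-D3(BJ)/def2-SVP in the gas phase and the energies are given in electronic energy, unless something else is named; a barrier is counted from the separated molecules.

Questions to keep open. How high is the barrier at the level of the geometries? What do the two other levels give for it? How much energy does the step release at each of the three? By how much, and which way, does each of the other levels differ from the level of the geometries?

Barriers: on the geometries optimised at B3LYP-D3(BJ)/def2-SVP, the saddle point's and those of the minima on both sides, the barrier in electronic energy above the separated molecules in the gas phase comes to 10.9 kcal/mol at B3LYP-D3(BJ)/def2-SVP, 14.5 kcal/mol at M06-2X/6-311+G(d,p) and 16.0 kcal/mol at M06-2X/def2-TZVP.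

Reaction energies next, same order of levels. At the level of the geometries I note a reaction energy in electronic energy between the separate, relaxed molecules of the two sides at B3LYP-D3(BJ)/def2-SVP in the gas phase that comes to -43.6 kcal/mol. The second entry is a reaction energy in electronic energy between the separate, relaxed molecules of the two sides at M06-2X/6-311+G(d,p)//B3LYP-D3(BJ)/def2-SVP in the gas phase that comes to -45.3 kcal/mol. The third entry is a reaction energy in electronic energy between the separate, relaxed molecules of the two sides at M06-2X/def2-TZVP//B3LYP-D3(BJ)/def2-SVP in the gas phase that comes to -43.7 kcal/mol.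

Now the shifts of the barrier. Set against B3LYP-D3(BJ)/def2-SVP, M06-2X/6-311+G(d,p)//B3LYP-D3(BJ)/def2-SVP raises the barrier, counted from the separated molecules, by 3.6 kcal/mol, both in electronic energy in the gas phase. Set against B3LYP-D3(BJ)/def2-SVP, M06-2X/def2-TZVP//B3LYP-D3(BJ)/def2-SVP raises the barrier, counted from the separated molecules, by 5.0 kcal/mol, both in electronic energy in the gas phase.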